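The forecaster could see the two drawn structures, the list of bonds that change, and the method that was to be applied. No energy, no distance and no geometry of the calculation was in view.

The starting material is the open chain `C[C:4](/[CH:5]=[CH:2]\N)=[C:6](/C)N`, and the product is the four-membered ring `C[C:4]1=[CH:5][C@@H:2](N)[C@@:6]1(C)N`. Reading one against the other, C6-C2 forms and closes the ring. C6-C4 drops to a single bond, C4-C5 rises to a double bond, and C5-C2 drops to a single bond. C2 bears an amino group and a hydrogen. C6 bears an amino group and a methyl group, and C4 bears the other methyl group. The four reacting carbons make up the ring of the transition state.

The forecaster reasoned that this is a thermal ring closure in which the two chain ends swing toward each other. It reasoned that two amino groups on one chain would not polarise it in a way that eases the closure. The forecaster thought that the two ends would repel each other somewhat as they approach. It expected the methyl groups to get in the way of the shape that the closure needs. The forecaster argued that a small ring costs energy to make, so the barrier should stay in the range of the parent closures of this kind. The ends, it thought, would have to come fairly close before the top of the path. For the new bond at the top, the forecaster assumed a length like that of the parent cases. In geometry the transition state was expected to lean toward neither end of the path.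

Now to the calculated path. On its shape, the path has a single stage. The saddle point has a single imaginary frequency of 430i cm-1. There the calculation gives C6-C2 at 2.21 Å at the transition state, and in the closed ring it gives C6-C2 at 1.60 Å at the product end of the path. A word on definitions: bond orders are Wiberg bond orders in the IAO basis and charges are IAO charges, at B3LYP-D3(BJ)/def2-SVP. The calculation finds C6-C2 with a bond order of 0.42 at the transition state, and C6-C2 has made 44% of its change in bond order. Around the rest of the ring it finds C6-C4 with a bond order of 1.22, C4-C5 with a bond order of 1.55 and C5-C2 with a bond order of 1.28. For the two chain ends the calculation gives C6 with a charge of 0.11 e and C2 with a charge of -0.05 e.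

For the energies, what follows is electronic energy at ωB97M-V/def2-TZVP on geometries from B3LYP-D3(BJ)/def2-SVP in the gas phase wherever nothing else is named, with each barrier counted from the minimum at the reactant end of the path. The climb comes out as a 47.7 kcal/mol barrier in electronic energy above the minimum at the reactant end of the path at ωB97M-V/def2-TZVP//B3LYP-D3(BJ)/def2-SVP in the gas phase. Across the three methods, the same saddle point gives a barrier in electronic energy above the minimum at the reactant end of the path in the gas phase of 46.1 kcal/mol at B3LYP-D3(BJ)/def2-SVP, 49.1 kcal/mol at M06-2X/def2-TZVP and 47.7 kcal/mol at ωB97M-V/def2-TZVP. For the step as a whole the calculation gives a reaction energy of 11.7 kcal/mol in electronic energy between the minima at the two ends of the path at ωB97M-V/def2-TZVP//B3LYP-D3(BJ)/def2-SVP in the gas phase.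

On the length of the new bond, the blind forecast of 2.15 Å for C6-C2 at the transition state came out 0.06 Å too short, which counts as a hit. On the place of the transition state along the path, the blind forecast that the transition state would be central holds: this is a central transition state. On the height of the barrier, the blind forecast of 38.0 kcal/mol for the barrier in electronic energy above the minimum at the reactant end of the path at ωB97M-V/def2-TZVP//B3LYP-D3(BJ)/def2-SVP in the gas phase came out 9.7 kcal/mol too low.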